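`CC(C)(C)c1ccc([CH2:2][c:3]2nc(N)[n:1]([CH2:5]C(=O)Nc3ccc([N+](=O)[O-])cc3)[c:8]2-[c:9]2[cH:4]ccc[c:10]2[Br:7])cc1`

The part that moves is the single bond C8-C9, which joins an aminoimidazole ring to a bromophenyl ring in `CC(C)(C)c1ccc([CH2:2][c:3]2nc(N)[n:1]([CH2:5]C(=O)Nc3ccc([N+](=O)[O-])cc3)[c:8]2-[c:9]2[cH:4]ccc[c:10]2[Br:7])cc1`. No bond forms or breaks: this is a biaryl-type turn through the plane. The imidazole carries an amino group on the carbon between its nitrogens, on the side of the ring away from the axis. Behind the energies and structures stands a neural network potential named OrbMol v2. Of the four atoms beside the axis, N1 bears a methylene carbon, C3 bears a methylene carbon, C4 bears a hydrogen and C10 bears a bromine. The methylene on C3 leads on to a benzene ring with a tert-butyl group at its far end, and the methylene on N1 leads to a carbonyl and an amide whose nitrogen holds a para-nitrophenyl ring. The named hydrogens H2 and H5 sit on those methylene carbons, H2 on the arm at C3 and H5 on the arm at N1.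

The drawing leaves several matters open. As the benzene ring swings through the plane of the imidazole, which atoms face each other on each edge? How far does the twist travel between the end forms? Which hydrogens come nearest to each other, and what does the bromine meet on its edge? Do the angle at C8 and the axis bond itself give way? What does the passage cost, and do the end forms differ in energy?

The shape answers first. In the flat form C3 lines up with C4, and N1 with C10. The twist about C8-C9 moves from about 65° through 14° in the transition state to about 85°. The torsion C3-C8-C9-C10 measures 173° in the transition state. The potential stands in for ωB97M-V/def2-TZVPD. The contacts on the edges come next. At the transition state, where C3 meets C4, H2···H4 is down to 2.07 Å. On the edge where N1 faces C10, the closest contact at the transition state is H5···Br7 at 2.57 Å. The framework around the axis answers the remaining geometric question. The angle N1-C8-C9 reads 128° at the transition state, against 124° in the form it leaves and 124° in the form it reaches. C8-C9 is 1.49 Å in the transition state, against 1.47 Å in the form it leaves and 1.48 Å in the form it reaches.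

Values are gas-phase electronic energy, counted from the starting minimum, if nothing else is said. The path crosses a saddle point 25.3 kcal/mol above the start in electronic energy and carries a barrier of 26.4 kcal/mol in free energy at 298 K, Grimme's treatment of low modes. The path began from one starting conformer. The end forms complete the account. The end minus the start is 0.8 kcal/mol in electronic energy, too little to call one the lower. In free energy at 298 K the end lies at 0.7 kcal/mol against the start. The passage with C3 facing C10 was not computed.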